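Trust only what is drawn: `C[CH2:3][OH:8].N#CC/[N:9]=[CH:1]/c1ccccc1>>C[CH:3]=[O:8].N#CC[NH:9][CH2:1]c1ccccc1`. What sits on C3? A methyl group, the hydroxyl oxygen O8 carrying H8, and H3 with a further hydrogen. What sits on the other partner? C1 bears a phenyl ring and a double bond to N9, and N9 bears a cyanomethyl group, which keeps its cyano group one methylene carbon away from N9. The step drawn here, read from left to right, is an uncatalysed transfer of two hydrogens from an alcohol to an imine.

Which bonds must change? H3-C3 and O8-H8 break, while H3-C1 and H8-N9 form. C3-O8 rises to a double bond and C1-N9 drops to a single bond.

From the structures alone, what should happen? The forecaster reasoned that no metal or acid would polarise either partner, and it expected a costly passage for the two hydrogens. The forecaster thought that H8 would move easily as a proton, and it expected H8-N9 to form before O8-H8 let go. The forecaster pictured a proton-led phase and then a hydride phase through a single transition state, and it concluded that the path would run in two stages. The forecaster judged that the energies of the two ends would be close, and it expected a central transition state.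

Two conventions come before any value. Unless something else is named, barriers are counted from the complex of the two partners and given in electronic energy, in the gas phase, at B3LYP-D3(BJ)/def2-SVP. Bond orders are Wiberg bond orders in the IAO basis and charges are IAO charges.

Now H8 and H3: where do they stand on the climb? Once 25% of the stretch of the path in which the bonds change lies behind, the electronic energy at B3LYP-D3(BJ)/def2-SVP in the gas phase has come to 23.2 kcal/mol above the complex of the two partners; H3-C1 measures 1.68 Å (bond order 0.13), H8-N9 measures 1.45 Å (0.23), H3-C3 measures 1.14 Å (0.80), O8-H8 measures 1.03 Å (0.65).

How high is the saddle point? One answer is a barrier of 37.8 kcal/mol above the complex of the two partners, in electronic energy at ωB97M-V/def2-TZVP//B3LYP-D3(BJ)/def2-SVP in the gas phase. For the path itself the figure is a barrier of 32.6 kcal/mol above the complex of the two partners, in electronic energy at B3LYP-D3(BJ)/def2-SVP in the gas phase. The blind forecast of 38.0 kcal/mol for the barrier in electronic energy above the complex of the two partners at B3LYP-D3(BJ)/def2-SVP in the gas phase turned out 5.4 kcal/mol too high.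

Where on the path does the transition state lie? 46% of the stretch of the path in which the bonds change lies before the transition state. The blind forecast that the transition state would be central holds: early or late is judged here by the bond orders: on average the four forming and breaking bonds have come 52% of their way at the transition state (early under 40%, late over 60%), which makes it central; the place on the way, in per cent of the stretch, is a second measure.

Do H8-N9 and O8-H8 change one after the other? H8-N9 reaches half of its change at 40% of the stretch of the path in which the bonds change, and O8-H8 reaches half of its change at 40% of that stretch. The blind forecast that H8-N9 would change before O8-H8 along the path stays open: the calculation does not settle it.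

And what of the two bonds to H3? H3-C3 reaches half of its change at 50% of the stretch of the path in which the bonds change, and H3-C1 reaches half of its change at 52% of that stretch.

Look once more at all four bonds: where do H3-C3 and O8-H8 stand now? Once 49% of the stretch of the path in which the bonds change lies behind, the electronic energy at B3LYP-D3(BJ)/def2-SVP in the gas phase has come to 32.4 kcal/mol above the complex of the two partners; H3-C1 measures 1.46 Å (bond order 0.41), H8-N9 measures 1.13 Å (0.62), H3-C3 measures 1.33 Å (0.50), O8-H8 measures 1.37 Å (0.28). The path goes on beyond the point at 49% of that stretch: the energy there is still 34.4 kcal/mol above the minimum at the product end of the path. The step has a reaction energy of -2.0 kcal/mol between the minima at the two ends of the path, in electronic energy at B3LYP-D3(BJ)/def2-SVP in the gas phase.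

And the shape of the path? The blind forecast that the path would run in two stages does not hold: the path has a single stage.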